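Reacting atoms and their neighbours, straight off the drawing: `N#CC/[CH:7]=[S+:5]/[O-:8].FC(F)(F)[C:3]#[CH:6]>>N#CC[C@@H:7]1[S:5][O:8][CH:6]=[C:3]1C(F)(F)F`. As drawn, from left to right, this step is a 1,3-dipolar cycloaddition of a sulfine (a thiocarbonyl oxide) to an alkyne. In the sulfine `N#CC/[CH:7]=[S+:5]/[O-:8]`, C7 carries one hydrogen and a cyanomethyl group, so the cyano group sits one carbon away from the reacting carbon, with a methylene between them. C7 is double-bonded to S5, which is drawn with a formal plus charge, and S5 carries O8, drawn with a formal minus charge. That makes a three-atom chain C7, S5, O8, with a carbon and an oxygen at its two ends and the charges on S5 and O8. The alkyne `[CH:6]#[C:3]C(F)(F)F` brings two reacting atoms, the carbons of the triple bond C3-C6. C3 carries a trifluoromethyl group directly; C6 carries one hydrogen, so this is a terminal alkyne. The pairing of the ends is definite: C7 goes to C3, the carbon with the trifluoromethyl group, and O8 goes to C6, the carbon with the hydrogen. Two bonds form, C7-C3 and O8-C6. C7-S5 drops to a single bond and C3-C6 drops to a double bond. The product `N#CC[C@@H:7]1[S:5][O:8][CH:6]=[C:3]1C(F)(F)F` is a ring of five atoms, closed through the two new bonds, with sulfur and oxygen adjacent in it. The carbon-carbon double bond now lies in the ring, and C6 bears O8 beside its hydrogen. C7 is a stereocentre, drawn with one configuration, bearing hydrogen, the cyanomethyl group, S5 and C3. Both formal charges are gone. Counted from the separated molecules: electronic energies, gas phase, geometries from B3LYP-D3(BJ)/def2-SVP throughout. From B3LYP-D3(BJ)/def2-SVP to B3LYP-D3(BJ)/def2-TZVP this step's barrier goes from 5.6 kcal/mol to 14.3 kcal/mol: by +8.7 kcal/mol. Of its class 571 steps are computed alike: for them that move has a median of +8.2 kcal/mol, and eight of ten lie between +6.9 kcal/mol and +9.8 kcal/mol: this step lies inside that span. Add the class's median to a barrier at B3LYP-D3(BJ)/def2-SVP: in eight of ten or more of these steps the sum lay within 1.6 kcal/mol of the barrier at B3LYP-D3(BJ)/def2-TZVP; on a next step of the class allow for as much. For this step too the sum came within the allowance: 13.8 kcal/mol, 0.5 kcal/mol from its barrier at B3LYP-D3(BJ)/def2-TZVP; with nothing added the two barriers lie 8.7 kcal/mol apart; this step is one of the 571 steps counted.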